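In `C[n:9]1[n:7][c:5](-c2ccc(F)cc2)[o:6][c:8]1=O>>C[N-:9][N+:7]#[C:5]c1ccc(F)cc1.O=[C:8]=[O:6]`, a methyl group sits on N9 and a para-fluorophenyl group on C5, and C8 carries an exocyclic carbonyl oxygen. N7 bears no substituent and stands in the ring between N9 and C5, while O6 links C5 to C8. The reactant is a single five-membered ring of two nitrogens, two carbons and one oxygen, with the nitrogens adjacent; its aryl substituent is a separate six-membered ring with fluorine opposite the point of attachment. In the step as drawn, C5-O6 breaks and N9-C8 breaks. These two ring bonds share no atom, and no bond forms between atoms that were previously apart. The ring opens at both places and comes apart into two molecules. One of them holds C8 with both of its oxygens: in this carbon dioxide, C8-O6 rises to a double bond. The other is an open chain, neutral overall, in which C5-N7 rises to a triple bond. N7 now bears a positive formal charge and N9 a negative formal charge.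

For this reaction's class there is a card (a summary in numbers, counted over reactions of one class), made from 47 reactions that we computed ourselves; as drawn, each is a loss of carbon dioxide from a 1,3,4-oxadiazol-2(3H)-one to a nitrile imine; without exception they start from a 3-methyl-1,3,4-oxadiazol-2-one with an aryl or hetaryl group at position 5, a 3-ethyl-1,3,4-oxadiazol-2-one with an aryl or hetaryl group at position 5, or a 5-methyl-1,3,4-oxadiazol-2-one with an aryl or hetaryl group on nitrogen 3. Energies are electronic energies at ωB97M-V/def2-TZVP//B3LYP-D3(BJ)/def2-SVP in the gas phase; a barrier counts from the minimum at the reactant end of the path. With 60.2 kcal/mol as their median, eight of ten of the card's barriers fall between 58.5 kcal/mol and 62.3 kcal/mol. Tried on its own members, each left out in turn, the median of the others misses the calculated barrier by 1.3 kcal/mol on the mean; 79% of these estimates lie within two kcal/mol. Estimated from the other members alone, this reaction's barrier is 60.1 kcal/mol. 60.7 kcal/mol is the barrier from this reaction's own calculation. Held against the range that eight in ten of the card's barriers fill, this barrier lies inside it. Estimate and calculation lie 0.6 kcal/mol apart, the estimate too low; on the mean the card errs by 1.3 kcal/mol, so this miss is the smaller. At the saddle point, for C5-O6 the card's middle eight tenths run from 2.28 Å to 2.48 Å, the card's estimate is 2.46 Å, the calculated length 2.48 Å; for N9-C8 the card's middle eight tenths run from 1.66 Å to 1.77 Å, the card's estimate is 1.68 Å, the calculated length 1.67 Å.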